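Let's begin with the ring of reacting atoms in `C=CC[N+:8](=[CH2:9])[O-:6].C1C[CH:7]=[CH:5]1>>C=CC[N:8]1[CH2:9][C@@H:5]2CC[C@@H:7]2[O:6]1`: at the saddle point, C9, N8, O6, C7 and C5 form a ring of five atoms. The step drawn here, read from left to right, is a 1,3-dipolar cycloaddition of a nitrone to an alkene. What can you read off the drawing? Two bonds form, C9-C5 and O6-C7. C9-N8 drops to a single bond, and so does C5-C7. N8 carries a positive formal charge and O6 a negative one on the left, while the right side carries no formal charges. The four-membered ring of the alkene stays in the product, now joined to a new five-membered ring, and the chain on N8 keeps its own double bond. The shape of the transition state is endo.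

Where do the structures come from? The saddle point and the minima on both sides were optimised at B3LYP-D3(BJ)/def2-SVP, and every other level you meet today is a single point on those geometries. You have two open questions. How high is the barrier at each level, and what does each give for the reaction energy?

Unless something else is named, barriers are counted from the separated molecules and given in electronic energy, in the gas phase, at B3LYP-D3(BJ)/def2-SVP. Start with the geometry's own level, where the calculation finds a 9.0 kcal/mol barrier in electronic energy above the separated molecules at B3LYP-D3(BJ)/def2-SVP in the gas phase. For the step as a whole, there is a reaction energy that comes to -41.6 kcal/mol in electronic energy between the separate, relaxed molecules of the two sides at B3LYP-D3(BJ)/def2-SVP in the gas phase.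

Now keep the same structures and take the next name. Here you get a 16.2 kcal/mol barrier in electronic energy above the separated molecules at B3LYP/6-31G(d)//B3LYP-D3(BJ)/def2-SVP in the gas phase. The step as a whole comes with a reaction energy that comes to -36.8 kcal/mol in electronic energy between the separate, relaxed molecules of the two sides at B3LYP/6-31G(d)//B3LYP-D3(BJ)/def2-SVP in the gas phase. What is the shift in the barrier? With B3LYP-D3(BJ)/def2-SVP as the reference, B3LYP/6-31G(d)//B3LYP-D3(BJ)/def2-SVP gives a barrier, counted from the separated molecules, that is 7.2 kcal/mol higher, in electronic energy in the gas phase.

One name remains, again on the same structures. The saddle point now stands at a 15.5 kcal/mol barrier in electronic energy above the separated molecules at M06-2X/def2-TZVP//B3LYP-D3(BJ)/def2-SVP in the gas phase. For the whole step, you read a reaction energy that comes to -42.7 kcal/mol in electronic energy between the separate, relaxed molecules of the two sides at M06-2X/def2-TZVP//B3LYP-D3(BJ)/def2-SVP in the gas phase. And the shift this time? With B3LYP-D3(BJ)/def2-SVP as the reference, M06-2X/def2-TZVP//B3LYP-D3(BJ)/def2-SVP gives a barrier, counted from the separated molecules, that is 6.5 kcal/mol higher, in electronic energy in the gas phase.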